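What is on the table before any number? Only the drawing: `C1(=C(C(=O)[O-:4])N2[C@H](SC1)[C@](OC)(NC(=O)Cc1cccs1)C2=O)Cl.[Br:2][CH2:9]c1ccc(F)cc1>>Fc1ccc(cc1)[CH2:9][O:4]C(C1N2[C@@H]([C@](C2=O)(OC)NC(=O)Cc2sccc2)SCC=1Cl)=O.[Br-:2]`. The forecaster thought at once of O4 attacking the back of C9 while bromide left. In kind, the step is a displacement of halide from an alkyl halide by a carboxylate. O4 carries the formal negative charge of the carboxylate, C9 is the benzylic carbon of the fluorobenzyl bromide, and the fluorine stands para to it on the ring. O4-C9 forms and C9-Br2 breaks.

What would decide the height of the barrier? The forecaster reasoned that the charge would simply move from the carboxylate to the departing halide. It expected the bare anion to keep the intrinsic barrier down. It also expected bromide to hold charge better than this carboxylate, and it judged the step clearly exothermic. The forecaster argued that a carboxylate should be a weak nucleophile because two oxygens share its charge. It mistakenly thought the conjugated chlorovinyl system on the lactam nitrogen would spread that charge further, though resonance cannot carry the charge from the oxygens into a group on the carboxylate carbon. It expected firm binding between the two reactants to add to the barrier. It expected the benzylic ring to help by delocalizing charge at the transition state.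

How far should each bond have changed at that saddle point? The forecaster reasoned that an exothermic step should lean somewhat early. It expected the benzylic carbon to allow appreciable stretching of C9-Br2 all the same. It expected O4-C9 to be long beside a normal ester bond.

What can answer these questions? The origin of both geometries and energies is a neural network potential, OrbMol v2. Throughout, values are gas-phase electronic energy, measured from the complex of the two partners, if nothing else is said.

How high is the climb, then? The calculation arrives at a barrier of 14.6 kcal/mol. The blind forecast of 13.0 kcal/mol for the barrier ended up 1.6 kcal/mol too low. The path began from one starting conformer.

What bonding is present at the saddle point? Charges and Wiberg bond orders are those of GFN2-xTB. The transition state carries a bond order of 0.27 for O4-C9 in the transition state and a bond order of 0.50 for C9-Br2.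

How long is the forming bond? Set side by side, the optimised structures have O4-C9 measuring 1.47 Å at the product end of the path and an O4-C9 distance of 2.04 Å at the transition state. The forecast of 2.03 Å for O4-C9 ended up 0.01 Å too short.

And the bond to bromine? Here the computation yields C9-Br2 of length 1.99 Å at the start of the path and a C9-Br2 distance of 2.50 Å in the transition state. The forecast of 2.33 Å for C9-Br2 came out 0.17 Å too short. The potential imitates ωB97M-V/def2-TZVPD.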